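Which groups sit on or next to the reacting atoms of `N#CC[N:3]=[N+:6]=[N-:8].CN(C)C(=O)[CH:1]=[CH2:4]>>CN(C)C(=O)[C@@H:1]1[N:8]=[N:6][N:3](CC#N)[CH2:4]1`? The azide `N#CC[N:3]=[N+:6]=[N-:8]` has a chain of three nitrogens, N3, N6 and N8. N3 carries a cyanomethyl group, so the cyano group stands one carbon away from that nitrogen. N6 and N8 carry no substituent; N6 has the formal positive charge and N8 the formal negative one. The alkene `[CH2:4]=[CH:1]C(=O)N(C)C` has its double bond between C1 and C4. C1 carries one hydrogen and the carbonyl carbon of a dimethylamide group, and C4 is a methylene end with two hydrogens. The step drawn here, read from left to right, is a 1,3-dipolar cycloaddition of an azide to an alkene.

Which atoms join? N3, the nitrogen that bears the cyanomethyl group, meets C4, the methylene end, and N3-C4 forms. N8, the bare end of the azide, meets C1, the carbon that bears the dimethylamide group, and N8-C1 forms. Two bonds form in this step, and each joins a nitrogen of the azide to a carbon of the alkene.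

What becomes of the bonds already there? C4-C1, double in the alkene, drops to a single bond. N3-N6, double in the azide as drawn, drops to a single bond. N6-N8 is drawn as a double bond on both sides of the arrow. The formal charges on N6 and N8 are gone in the product.

What does the product look like? The product `CN(C)C(=O)[C@H:1]1[CH2:4][N:3](CC#N)[N:6]=[N:8]1` is a five-membered ring of C1, N8, N6, N3 and C4, with the three nitrogens in a row. N3 keeps the cyanomethyl group, C1 keeps the dimethylamide group and its hydrogen, and C4 keeps its two hydrogens. C1 now has four different neighbours, and the product is drawn with one configuration at that carbon.

What lies between the two ends? At the saddle point the reacting atoms N3, N6, N8, C1 and C4 form a ring of five atoms, with the amide carbonyl group s-cis to the C4-C1 double bond. The path was followed from that point down to both ends. How far have N3-C4 and N8-C1 come there, and where does this step stand in its class?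

At B3LYP-D3(BJ)/def2-SVP in the gas phase: electronic energies, counted from the complex of the two partners; a bond's progress is the share made of its change in Wiberg bond order between the path's two ends. This step's barrier is 20.3 kcal/mol and its reaction energy -17.7 kcal/mol. At the saddle point N3-C4 measures 2.03 Å (bond order 0.41) and N8-C1 measures 2.25 Å (bond order 0.32). At the saddle point the two forming bonds have come 37% of their way on the mean; its class, 434 steps computed alike, has a median of 35%, with eight of ten from 26% to 39%: this step lies inside that span. These steps split at their median reaction energy, -21.0 kcal/mol: the more downhill half has its saddle points at a median of 34%, the other half at 37%: in this class the bonds have come less far at the saddle points of the more downhill steps; this step is of the less downhill half. The 87 classes computed alike, cut in three by their median reaction energies: in the most downhill third (-107.9 kcal/mol to -31.5 kcal/mol) the classes' saddle points lie at a median of 27%, in the middle third at 39%, in the third at the uphill end (-9.5 kcal/mol to +39.7 kcal/mol) at 51%; this step's class, at -21.0 kcal/mol, is of the middle third; for related steps textbooks know this direction, the more downhill the earlier the saddle point, as the Hammond postulate. Eight of ten or more of the steps of this step's class keep within 9 points of its median; allow for as much on a next step of the class; less far the more downhill that next step is.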